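`C/[CH:9]=[CH:5]/[CH:7]=[CH2:2].CC1(C)CC(C)(C)[C:6]1=[S:3]>>CC1(C)CC(C)(C)[C:6]12[CH2:2][CH:7]=[CH:5][C@@H:9](C)[S:3]2`

`N#C/[CH:9]=[CH:5]/[CH:7]=[CH2:2].CC1(C)CC(C)(C)[C:6]1=[S:3]>>CC1(C)CC(C)(C)[C:6]12[CH2:2][CH:7]=[CH:5][C@@H:9](C#N)[S:3]2`

The two reactions drawn here belong to one class: read from left to right, each is a hetero-Diels-Alder reaction of a diene with a thiocarbonyl compound.

In both reactions the thiocarbonyl partner is the same molecule, a four-membered carbon ring whose ring carbon C6 carries a double bond to the sulfur atom S3. The two ring carbons flanking C6 each bear two methyl groups, and the remaining ring position is a methylene. The diene in both members is an open chain of four carbons, C2, C7, C5 and C9, drawn with double bonds between C2 and C7 and between C5 and C9; C2 is a methylene end. C2-C6 forms and C9-S3 forms, joining the two ends of the diene to the two atoms of the thiocarbonyl group. No bond breaks. C6-S3 drops to a single bond. C2-C7 drops to a single bond, C5-C9 drops to a single bond, and C7-C5 rises to a double bond. The one change in the drawing lies on C9: the methyl member carries a methyl group there, the cyano member a cyano group. The varied group therefore sits directly on an atom that forms a new bond, the diene end that bonds to sulfur. Each product is a spiro compound, in which a six-membered ring of S3, C6, C2, C7, C5 and C9 shares C6 with the retained four-membered ring. In the new ring C2 is a methylene, and C9 is a stereocentre bonded to S3, drawn in one configuration and bearing the varied group.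

At 1.0 kcal/mol or less a gap counts as too close to call; for either member a barrier is the height above the separated molecules; the energies at both levels rest on the geometries optimised at B3LYP-D3(BJ)/def2-SVP; the kind of energy and the medium stay the same throughout: electronic energy, in the gas phase.

The methyl member's barrier stands at 18.3 kcal/mol and the cyano member's at 21.0 kcal/mol at M06-2X/def2-TZVP: the methyl member has the lower barrier, by 2.7 kcal/mol.

For the methyl member the barrier at ωB97M-V/def2-TZVP is 18.9 kcal/mol, for the cyano member it is 21.7 kcal/mol: the two lie 2.8 kcal/mol apart, and the methyl member has the lower barrier.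

Between M06-2X/def2-TZVP and ωB97M-V/def2-TZVP the two barriers move by +0.6 kcal/mol (the methyl member) and +0.7 kcal/mol (the cyano member); the gap between the two, counted as the cyano member's barrier less the methyl member's, changes from +2.7 kcal/mol to +2.8 kcal/mol, by 0.1 kcal/mol.

With 31 pairs of 52 reactions of this class counted, a barrier's move has a median size of 0.7 kcal/mol, a gap's move one of 0.1 kcal/mol, and eight of ten gaps move by no more than 0.2 kcal/mol; 16 of the pairs have a gap that is called at M06-2X/def2-TZVP: at ωB97M-V/def2-TZVP the order is kept in 14 of these, turned round in none and too close to call in 2; the class's count takes in this pair too.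

Should a further pair of this class come up, the gap at M06-2X/def2-TZVP carries over to ωB97M-V/def2-TZVP as it is, within 0.2 kcal/mol in eight cases of ten; the barriers themselves move at least twice as far: 0.7 kcal/mol in the median against 0.1 kcal/mol; the 0.2 kcal/mol comes from the spread of the gaps' moves and says nothing of the error of either level.

The gap of this pair moves by 0.1 kcal/mol, which lies within the 0.2 kcal/mol that covers eight cases of ten; the order of the two holds, with the methyl member the lower at M06-2X/def2-TZVP as at ωB97M-V/def2-TZVP.

How often such an estimate holds was counted on some computed cases of the class; for further cases it may hold less often.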